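Bonds to make and break, read off the labels in `CN(C)C(=O)[C:5](=[O:4])[CH2:8][Si:6](C)(C)C>>CN(C)C(=O)[C:5]([O:4][Si:6](C)(C)C)=[CH2:8]`: Si6-O4 forms and Si6-C8 breaks. That is one bond formed and one lost, both at silicon. Two further changes come with them in the same step: C8-C5 rises to a double bond, and C5-O4 drops to a single bond.

Now the left side, `CN(C)C(=O)[C:5](=[O:4])[CH2:8][Si:6](C)(C)C`, atom by atom. It is an open chain. The carbonyl carbon of the dimethylamide group is bonded to C5, C5 carries O4 as its ketone oxygen, and C5 is also bonded to C8, a methylene carbon. C8 carries Si6, which bears three methyl groups. So the amide carbonyl and the ketone carbonyl are direct neighbours, joined by a single bond. Walking along the labelled atoms gives Si6, C8, C5, O4: silicon at one end of that stretch, oxygen at the other, and in the reactant no bond joins the two.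

The right side is `[CH2:8]=[C:5]([O:4][Si:6](C)(C)C)C(=O)N(C)C`, a silyl enol ether. C5 still carries O4 and the amide carbon, C8 is now a terminal methylene double-bonded to C5, and O4 stands between C5 and Si6. The bookkeeping closes at every labelled atom. Si6 has four bonds on both sides, with O4 in the place of C8. C8 keeps its two hydrogens and gives its bond to silicon for a second bond to C5. O4 gives its second bond to C5 for a bond to silicon. C5 has the same three neighbours on both sides. No hydrogen changes place, no outside partner enters, and both structures are drawn neutral, with no formal charge on any atom. Same atoms left and right: an isomerisation, with the trimethylsilyl group going from carbon to oxygen within one molecule.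

Each number in a solvent rests on single points at the gas-phase geometries, in electronic energy at B3LYP-D3(BJ)/def2-SVP, and is set against the gas phase; the barrier is counted from the minimum at the reactant end of the path; up to 0.5 kcal/mol counts as about the same. The calculation finds a barrier of 36.3 kcal/mol in the gas phase for the transfer of Si6 from C8 to O4. The dimethylamide group stays on C5 in both end structures. With the conductor-like model, acetonitrile lowers the barrier by 0.1 kcal/mol; toluene leaves it unchanged to the tenth of a kcal/mol: both count as about the same as in the gas phase. With SMD, acetonitrile leaves the barrier unchanged to the tenth of a kcal/mol; toluene raises it by 0.2 kcal/mol: both count as about the same as in the gas phase. The three methyl groups stay on Si6 in both end structures. For each solvent the two continuum models, the conductor-like one and SMD, give barriers within 0.5 kcal/mol of each other. The charges are IAO charges. As drawn, C5 is the ketone carbon, O4 its oxygen, C8 the methylene carbon and Si6 the silicon of the trimethylsilyl group; Si6-O4 forms, Si6-C8 breaks, C8-C5 rises to a double bond and C5-O4 drops to a single bond. At the transition state the labelled atoms bear about as much charge, signs aside, as at the reactant end of the path. Take 100 steps computed alike whose labelled atoms bear about as much charge, signs aside, at the transition state: acetonitrile in the conductor-like model lowers the barrier in 54 of them, leaves it about the same in 33 and raises it in 13; this step is among the 33 with about the same barrier; in SMD acetonitrile leaves this step's barrier about the same.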